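On seeing `COc1cccc(-c2cc[c:8](-[c:4]3[n:7][o:2][c:3](=O)[o:9]3)cn2)c1>>COc1cccc(-c2cc[c:8]([N:7]=[C:4]=[O:9])cn2)c1.O=[C:3]=[O:2]`, the forecaster thought of a ring coming apart and of C8 moving from C4 to N7.

The step drawn here, read from left to right, is a loss of carbon dioxide from a dioxazolone to an isocyanate (the Lossen type).

What does the drawing demand? The five-membered ring is made of C4, N7, O2, C3 and O9, and C3 carries one further oxygen outside the ring. C4 is joined to C8, a carbon of the pyridine ring, and that pyridine ring also bears a methoxyphenyl group. On the right of the arrow, C8 stands on N7, and C4 keeps N7 and O9 in the isocyanate. C3 leaves with O2 and its outer oxygen as carbon dioxide. Three bonds break, C8-C4, N7-O2 and C3-O9, and one forms, C8-N7.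

How hard should that be? The forecaster reasoned that the ring would be stable, since a weak nitrogen-oxygen bond and a carbon-oxygen bond would both have to go. It expected the isocyanate to pay back that cost only once the migration had gone a good way. The forecaster judged that such a ring would come apart only on heating. It reasoned that the electron-poor pyridine ring would be slow to migrate to an electron-deficient nitrogen. A barrier of some height was the forecaster's conclusion from these points.

What should the transition state look like? The forecaster pictured C8 bridging C4 and N7 in mid-migration. It expected C8-C4 to be stretched and C8-N7 to be partly made. The forecaster concluded that the ring cleavages would be advanced and the new bond unfinished, so that the saddle point would sit in the middle of the path.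

Now the calculation, and the height of the barrier. Barriers are counted from the minimum at the reactant end of the path; unless something else is named they are given in free energy (low modes after Grimme, 1 atm), in the gas phase, at B3LYP-D3(BJ)/def2-TZVP//B3LYP-D3(BJ)/def2-SVP. Across the levels tried, the barrier in free energy (low modes after Grimme, 1 atm) above the minimum at the reactant end of the path in the gas phase, always with the saddle point and the minima on both sides as optimised at B3LYP-D3(BJ)/def2-SVP, comes to 37.4 kcal/mol at B3LYP-D3(BJ)/def2-SVP, 36.4 kcal/mol at B3LYP-D3(BJ)/6-31G(d), 42.1 kcal/mol at PBE0-D3(BJ)/def2-TZVP, 40.5 kcal/mol at ωB97M-V/def2-TZVP and 33.0 kcal/mol at B3LYP-D3(BJ)/def2-TZVP. The blind forecast of 37.0 kcal/mol for the barrier in free energy (low modes after Grimme, 1 atm) above the minimum at the reactant end of the path at B3LYP-D3(BJ)/def2-TZVP//B3LYP-D3(BJ)/def2-SVP in the gas phase was 4.0 kcal/mol too high.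

Does a continuum medium move this barrier? Going from the gas phase to the SMD (solvation model based on density) continuum model of acetonitrile at B3LYP-D3(BJ)/def2-SVP, in electronic energy, moves the barrier, counted from the reactant at its lowest located minimum, by 0.9 kcal/mol, which counts as about the same. Going from the gas phase to the SMD (solvation model based on density) continuum model of toluene at B3LYP-D3(BJ)/def2-SVP, in electronic energy, moves the barrier, counted from the reactant at its lowest located minimum, by 0.3 kcal/mol, which counts as about the same.

What does the step yield overall? The path as a whole carries a reaction energy in free energy (low modes after Grimme, 1 atm) between the minima at the two ends of the path at B3LYP-D3(BJ)/def2-TZVP//B3LYP-D3(BJ)/def2-SVP in the gas phase that comes to -52.2 kcal/mol.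

Then the geometry of the saddle point, a structure with a single imaginary frequency of 423i cm-1. The bond that C8 must give up comes next. The path opens with C8-C4 at 1.45 Å at the reactant end of the path, and the optimised transition state has C8-C4 at 1.52 Å at the transition state. The forecast of 1.75 Å for C8-C4 was 0.23 Å too long.

Where does the new bond stand? The path closes with C8-N7 at 1.39 Å at the product end of the path, and the transition state has C8-N7 at 2.14 Å at the transition state. The forecast of 2.05 Å for C8-N7 was 0.09 Å too short, which counts as a hit.

What of the two ring bonds that break? The path opens with N7-O2 at 1.40 Å at the reactant end of the path and C3-O9 at 1.38 Å. The transition state has N7-O2 at 1.94 Å at the transition state and C3-O9 at 2.10 Å.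

Which bonds carry the motion across the saddle point? Of the stretching of the four forming and breaking bonds in the imaginary mode, N7-O2 makes up 43%, and of the stretching of the four forming and breaking bonds in the imaginary mode, C3-O9 makes up 36%. Of the stretching of the four forming and breaking bonds in the imaginary mode, C8-N7 makes up 20%, and of the stretching of the four forming and breaking bonds in the imaginary mode, C8-C4 makes up 1%.

The last question is how far each bond has come. Bond orders are Wiberg bond orders in the IAO basis and charges are IAO charges, at B3LYP-D3(BJ)/def2-SVP. In the ring, the calculation has a bond order of 0.35 for N7-O2 at the transition state and a bond order of 0.21 for C3-O9. Around the migrating carbon it has a bond order of 0.86 for C8-C4 and a bond order of 0.18 for C8-N7. The products draw C4-O9 and O2-C3 as double bonds. The same structure has a bond order of 1.49 for C4-O9 at the transition state and a bond order of 1.66 for O2-C3.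

Measured against the two ends of the path, N7-O2 has made 65% of its change in bond order, and C3-O9 has made 78% of its change in bond order. For the migrating carbon, C8-C4 has made 20% of its change in bond order, and C8-N7 has made 15% of its change in bond order. On average the four forming and breaking bonds stand at 45% of their change in bond order. The blind forecast that the transition state would be central holds: the saddle point is central.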